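Notes to self on a four-carbon ring closure, forecast against calculation. What the forecaster could see: the structures at both ends, the list of changing bonds, the level and the medium. What it could not see: any number from the calculation.

The structures. The open form is `C/[C:2]([C:6](N)=[CH2:5])=[CH:7]\O` and the closed form is `C[C:2]1=[C:6](N)[CH2:5][CH:7]1O`. The reacting chain runs C5, C6, C2, C7. C5 is a terminal methylene end, C6 carries the amino group, C2 carries the methyl group, and C7 carries the hydroxyl group. Reading the two drawings side by side: C7-C5 forms. C6-C5 drops to a single bond. C6-C2 rises to a double bond. C2-C7 drops to a single bond. The four reacting atoms end up as a four-membered ring, and the ring's only double bond carries the methyl and amino groups.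

The forecast, in short. The forecaster reasoned that the two chain ends would have to twist toward each other to close the ring. It reasoned that this twisting would take conjugation apart while the new sigma bond still gave little back, so the closure should be costly. The forecaster thought that the methyl and amino groups on the inner carbons would not ease the twisting of the ends. The forecaster argued that the hydroxyl group on C7 would lose its conjugation with the chain on closure, and that this should push the product and the barrier up. It also thought the open form would be comfortable thanks to its two heteroatom groups across the conjugated chain. The forecaster concluded that the product should lie well above the reactant, so the transition state should come late. In the forecaster's view the ends would by then stand inside contact distance but short of a full single bond.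

Now the calculation, geometry before energy. At the saddle point the reacting atoms form a ring of four atoms, and along the path the bonds change in one stage. The calculation gives a C7-C5 distance of 2.17 Å at the transition state, to be set beside a C7-C5 distance of 1.58 Å at the product end of the path. A convention for the next lines: by bond order is meant the Wiberg bond order in the IAO basis, by charge the IAO charge, at B3LYP-D3(BJ)/def2-SVP. The calculation gives a bond order of 0.53 for C7-C5 at the transition state, and C7-C5 has made 53% of its change in bond order. Along the old chain it gives a bond order of 1.28 for C6-C5, a bond order of 1.43 for C6-C2 and a bond order of 1.27 for C2-C7. For the two ends I also noted the charges. For C5 the calculation gives a charge of -0.42 e on C5 at the reactant end of the path and a charge of -0.38 e on C5 at the transition state. For C7 it gives a charge of 0.07 e on C7 at the reactant end of the path and a charge of 0.11 e on C7 at the transition state.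

Then the energies, which need their convention too: energies are given in electronic energy at ωB97M-V/def2-TZVP//B3LYP-D3(BJ)/def2-SVP in the gas phase, unless something else is named, and a barrier is counted from the minimum at the reactant end of the path. For the climb the calculation gives a 32.9 kcal/mol barrier in electronic energy above the minimum at the reactant end of the path at ωB97M-V/def2-TZVP//B3LYP-D3(BJ)/def2-SVP in the gas phase. As a check across functionals, on this one geometry the barrier in electronic energy above the minimum at the reactant end of the path in the gas phase comes to 31.5 kcal/mol at B3LYP-D3(BJ)/def2-SVP, 34.1 kcal/mol at M06-2X/def2-TZVP and 32.9 kcal/mol at ωB97M-V/def2-TZVP. For the whole step the calculation gives a reaction energy of 2.9 kcal/mol in electronic energy between the minima at the two ends of the path at ωB97M-V/def2-TZVP//B3LYP-D3(BJ)/def2-SVP in the gas phase. At this level, and between these minima, the product lies less far above the reactant than the forecaster expected.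

Verdicts, item by item. On the length of the new bond: the blind forecast of 2.13 Å for C7-C5 at the transition state came out 0.04 Å too short, which counts as a hit. On the position of the saddle point: the blind forecast that the transition state would be late does not hold: this is a central transition state. On the barrier: the blind forecast of 42.0 kcal/mol for the barrier in electronic energy above the minimum at the reactant end of the path at ωB97M-V/def2-TZVP//B3LYP-D3(BJ)/def2-SVP in the gas phase came out 9.1 kcal/mol too high.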